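The forecaster saw the two molecules as drawn, the bonds that change, the level and the medium; it saw no number from the calculation. Here is the step as drawn: `O=c1o[cH:6][cH:8][cH:5][c:1]1C(F)(F)F.CS[C:4]#[CH:3]>>CS[C:4]1=[CH:3][C@:1]2(C(F)(F)F)C(=O)O[C@H:6]1[CH:8]=[CH:5]2`.

The step drawn here, read from left to right, is a Diels-Alder reaction of a 2-pyrone with an alkyne.

Partner A is `O=c1o[cH:6][cH:8][cH:5][c:1]1C(F)(F)F`, which bears C1, C5, C6 and C8, and partner B is `[CH:3]#[C:4]SC`, which bears C3 and C4.

Partner A is a six-membered ring in which the ring oxygen stands between the carbonyl carbon and C6. C1 carries the trifluoromethyl group and sits beside the carbonyl carbon, while C5 and C8 link C1 to C6. Partner B has the methylthio group on C4 and a hydrogen on C3. Two bonds form, C1-C3 and C6-C4. C1-C5 and C8-C6 drop to single bonds, C3-C4 drops from a triple to a double bond, and C5-C8 rises to a double bond.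

The forecaster reasoned that the ring carbonyl and the trifluoromethyl group would pull electron density out of partner A. It reasoned that the methylthio group would polarize partner B and make C3 the nucleophilic end. The forecaster mistook C1 for the electron-poor end of the diene, which in this pyrone is C6, and concluded that C3 should pair with C1 and that C4 should pair with C6. It expected C1-C3 to be the tight bond and C6-C4 the loose one. The forecaster argued that partner A would have to give up its cyclic conjugation, and it reasoned that the trifluoromethyl and methylthio groups would help the reaction along. It judged that one well-formed bond and one lagging bond would put the transition state midway along the path.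

Now the calculation, beginning with the bond at C1. The optimised structure has C1-C3 at 2.24 Å at the transition state, and the forecast of 2.15 Å for C1-C3 came out 0.09 Å too short, which counts as a hit. At the carbon on the ring oxygen, the computed saddle point has C6-C4 at 2.22 Å; the forecast of 2.50 Å for C6-C4 came out 0.28 Å too long. C1-C3 at the transition state, 2.24 Å, and C6-C4, 2.22 Å, are about the same. For scale, the path ends with C1-C3 at 1.53 Å at the product end of the path and C6-C4 at 1.53 Å.

The bond orders are of Wiberg's kind, in the IAO basis and the charges are IAO charges, at B3LYP-D3(BJ)/def2-SVP. The two new bonds stand at a bond order of 0.32 for C1-C3 at the transition state and a bond order of 0.33 for C6-C4. On partner B, the same point has a bond order of 2.36 for C3-C4. Around the ring of partner A, the saddle point has a bond order of 1.36 for C1-C5, a bond order of 1.37 for C8-C6 and a bond order of 1.46 for C5-C8. At the transition state, C6-C4 and C1-C3 are about equally far along, and the two forming bonds have made 33% of their change in bond order on average at the transition state. The blind forecast that the transition state would be central does not hold: the transition state is early. The path has a single stage.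

Then comes the matter of cost. The level is ωB97M-V/def2-TZVP//B3LYP-D3(BJ)/def2-SVP in the gas phase and the energies are given in electronic energy, unless something else is named; a barrier is counted from the complex of the two partners. On bending the two molecules into shape, the electronic distortion energy of partner A at B3LYP-D3(BJ)/def2-SVP in the gas phase, 19.3 kcal/mol, is larger than that of partner B, 12.9 kcal/mol. Set against that stands an electronic interaction energy of -17.0 kcal/mol between the two distorted partners at the transition state at B3LYP-D3(BJ)/def2-SVP in the gas phase. Across the whole step, the calculation has a -37.2 kcal/mol reaction energy in electronic energy between the minima at the two ends of the path at ωB97M-V/def2-TZVP//B3LYP-D3(BJ)/def2-SVP in the gas phase.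

That leaves the height of the climb. Keeping the structures of the saddle point and of the minima on both sides as B3LYP-D3(BJ)/def2-SVP gave them, the barrier in electronic energy above the complex of the two partners in the gas phase is 22.9 kcal/mol at B3LYP-D3(BJ)/def2-SVP, 24.6 kcal/mol at B3LYP-D3(BJ)/def2-TZVP, 23.6 kcal/mol at M06-2X/6-31G(d), 27.1 kcal/mol at ωB97X-D/6-311+G(d,p) and 25.3 kcal/mol at ωB97M-V/def2-TZVP. The blind forecast of 25.0 kcal/mol for the barrier in electronic energy above the complex of the two partners at ωB97M-V/def2-TZVP//B3LYP-D3(BJ)/def2-SVP in the gas phase came out 0.3 kcal/mol too low, which counts as a hit.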